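How do I read the step `[H]/[N:2]=[N:5]/[CH:8](N)[C:4](=O)OO>>N/[CH:8]=[N:5]/[NH:2][C:4](=O)OO`, and how far does its barrier depend on the calculation behind it?

N2-C4 has to be made and C4-C8 has to be broken. What is called its class here: steps of two public data sets, computed anew, whose bonds form, break and change in order between the same elements and in the same pattern as this one's. Begin with the reactant and read along its chain. N2 stands at one end: it bears one hydrogen and a double bond to N5. N5 bears no hydrogen, and its other bond, a single one, goes to C8. C8 has four neighbours: N5, C4, one hydrogen and an amino group. C4 is a carbonyl carbon: beside its doubly bonded oxygen and C8 it bears a hydroperoxy group, an oxygen-oxygen chain that ends in a hydrogen. So the reacting atoms are four in a row, N2, N5, C8 and C4, and N5 and C8 stand between the two ends of the new bond.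

The carbonyl carbon C4, with everything on it, passes from C8 to N2. In the same step two other bonds change their order: C8-N5 rises to a double bond and N2-N5 drops to a single bond. No hydrogen changes its atom, and the carbonyl oxygen and the hydroperoxy group stay on C4 as drawn. At the saddle point C4, C8, N5 and N2 form a ring of four atoms. What is new in the product is the N2-C4 bond and the double bond between C8 and N5; C8 now bears the amino group, its hydrogen and N5, and N2 bears its hydrogen, N5 and C4.

Geometries from B3LYP-D3(BJ)/def2-SVP; on them electronic energies in the gas phase, barriers from the minimum at the reactant end of the path. Between M06-2X/def2-TZVP and ωB97M-V/def2-TZVP this step's barrier moves by -0.4 kcal/mol: from 51.6 kcal/mol to 51.2 kcal/mol. Among the 30 steps of its class computed alike the median move is -0.2 kcal/mol; between -0.7 kcal/mol and +0.5 kcal/mol lie eight of ten: this step lies inside that span. A small median move, -0.2 kcal/mol: what counts on a next step of this class computed alike is the allowance, 0.7 kcal/mol around the barrier at M06-2X/def2-TZVP with the median added: it held in eight of ten or more of these steps. For this step too the sum came within the allowance: 51.4 kcal/mol, 0.2 kcal/mol from its barrier at ωB97M-V/def2-TZVP; with nothing added the two barriers lie 0.4 kcal/mol apart; this step is itself among the 30 steps counted.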